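Which bonds have to be made and broken in `C[N+:4]([CH-:6][C:8](Cl)=[CH2:3])=[CH2:7]>>C[N:4]1[CH:6]=[C:8](Cl)[CH2:3][CH2:7]1`, and how far does the barrier of this step depend on the kind of calculation?

As drawn, from left to right, this step is a 1,5-electrocyclisation of a C-vinyl azomethine ylide.

Start with the one bond that has to be made: C7-C3, a new carbon-carbon bond between the two methylene ends of the molecule. No atom leaves, and no pair of bonded atoms comes apart outright. What has to be broken is the second bond of each of the two double bonds. N4-C7 drops to a single bond, C8-C3 drops to a single bond, and C6-C8 rises to a double bond.

Now read the reactant, `[CH2:3]=[C:8](Cl)[CH-:6][N+:4](=[CH2:7])C`, along its chain of five atoms: C7, N4, C6, C8, C3. N4 carries the formal positive charge and a methyl group, and it is double-bonded to the methylene carbon C7. C6, single-bonded to N4, carries the formal negative charge and one hydrogen. C8 bears the chlorine atom and is double-bonded to the other methylene carbon, C3. The two formal charges stand on neighbouring atoms, and the molecule as a whole is neutral. C7 and C3 are the two ends of the chain, so joining them closes a ring. Each of these two ends bears two hydrogens and nothing else; the methyl group and the chlorine atom stand on inner atoms of the chain.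

The product, `C[N:4]1[CH:6]=[C:8](Cl)[CH2:3][CH2:7]1`, has a five-membered ring, closed by C7-C3 and holding N4, C6, C8, C3 and C7. N4 now bears three single bonds, both formal charges are gone, and the chlorine stands on C8, a ring carbon of the new double bond.

Barriers from the reactant at its lowest located minimum, in electronic energy, in the gas phase, on geometries optimised at B3LYP-D3(BJ)/def2-SVP.

From B3LYP-D3(BJ)/def2-SVP to ωB97M-V/def2-TZVP this step's barrier goes from 10.6 kcal/mol to 9.8 kcal/mol: by -0.8 kcal/mol.

For that change the class's median is -1.6 kcal/mol over 93 steps computed alike; eight of ten lie between -1.9 kcal/mol and -0.6 kcal/mol; this step lies inside that span.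

The barrier at B3LYP-D3(BJ)/def2-SVP with the class's median added came within 1.0 kcal/mol of the barrier at ωB97M-V/def2-TZVP in eight of ten or more of these steps: allow for as much on a next step of the class.

For this step too the sum came within the allowance: 9.0 kcal/mol, 0.8 kcal/mol from its barrier at ωB97M-V/def2-TZVP; without the median added the miss is 0.8 kcal/mol; this step is one of the 93 steps counted.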